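`[CH:4]#[N+:8][O-:9].FC(F)(F)Oc1cccc([CH:2]=[O:5])c1`

Look at the reacting atoms before anything else. C4 carries one hydrogen and a triple bond to N8; N8 bears a positive formal charge and is joined to O9, which bears a negative one. C2 is an aldehyde carbon: it has a hydrogen, a double bond to O5 and a benzene ring, and that ring has a trifluoromethoxy group in the meta position. Here is the step: `[CH:4]#[N+:8][O-:9].FC(F)(F)Oc1cccc([CH:2]=[O:5])c1>>FC(F)(F)Oc1cccc([C@@H:2]2[O:9][N:8]=[CH:4][O:5]2)c1`. The step drawn here, read from left to right, is a 1,3-dipolar cycloaddition of a nitrile oxide to a carbonyl group.

Which bonds change? C4-O5 forms, O9-C2 forms, and O5-C2 drops to a single bond. C4-N8 is drawn triple on the left and double on the right. The product contains a five-membered ring of C2, O9, N8, C4 and O5.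

So how high is the saddle point on the way there? And when one saddle point can be quoted as several numbers, which of them do you call the barrier? The level is ωB97M-V/def2-TZVP//B3LYP-D3(BJ)/def2-SVP in the gas phase, the energies are given in electronic energy and a barrier is counted from the complex of the two partners, unless something else is named. For this step the calculation gives a barrier of 21.0 kcal/mol at ωB97M-V/def2-TZVP//B3LYP-D3(BJ)/def2-SVP in the gas phase, in electronic energy, above the complex of the two partners.

What about zero-point energy? The climb comes out as a barrier of 21.6 kcal/mol at ωB97M-V/def2-TZVP//B3LYP-D3(BJ)/def2-SVP in the gas phase, in electronic energy with zero-point energy, above the complex of the two partners. The enthalpy of activation is the enthalpy difference between the saddle point and the starting minimum, with vibrational and thermal energy included. The step then shows a barrier of 20.5 kcal/mol at ωB97M-V/def2-TZVP//B3LYP-D3(BJ)/def2-SVP in the gas phase, in enthalpy, above the complex of the two partners. And free energy? Here you find a barrier of 23.5 kcal/mol at ωB97M-V/def2-TZVP//B3LYP-D3(BJ)/def2-SVP in the gas phase, in free energy (harmonic, 1 atm), above the complex of the two partners. Change the treatment of the low modes, and the step has a barrier of 22.9 kcal/mol at ωB97M-V/def2-TZVP//B3LYP-D3(BJ)/def2-SVP in the gas phase, in free energy (low modes after Grimme, 1 atm), above the complex of the two partners. What of the standard state? Take the other one and you arrive at a barrier of 23.5 kcal/mol at ωB97M-V/def2-TZVP//B3LYP-D3(BJ)/def2-SVP in the gas phase, in free energy (harmonic, 1 M), above the complex of the two partners and a barrier of 22.9 kcal/mol at ωB97M-V/def2-TZVP//B3LYP-D3(BJ)/def2-SVP in the gas phase, in free energy (low modes after Grimme, 1 M), above the complex of the two partners.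

Now the level of theory. Keeping the structures of the saddle point and of the minima on both sides as B3LYP-D3(BJ)/def2-SVP gave them, the barrier in electronic energy above the complex of the two partners in the gas phase is 20.4 kcal/mol at B3LYP-D3(BJ)/def2-SVP, 18.4 kcal/mol at B3LYP-D3(BJ)/6-31G(d), 22.3 kcal/mol at M06-2X/6-31G(d), 22.8 kcal/mol at ωB97X-D/6-311+G(d,p) and 21.0 kcal/mol at ωB97M-V/def2-TZVP. Start with the functional that made the geometries, on another basis: set against B3LYP-D3(BJ)/def2-SVP, B3LYP-D3(BJ)/6-31G(d)//B3LYP-D3(BJ)/def2-SVP lowers the barrier, counted from the complex of the two partners, by 2.0 kcal/mol; both barriers are in electronic energy in the gas phase. Turn to a second functional, and set against B3LYP-D3(BJ)/def2-SVP, M06-2X/6-31G(d)//B3LYP-D3(BJ)/def2-SVP raises the barrier, counted from the complex of the two partners, by 1.9 kcal/mol; both barriers are in electronic energy in the gas phase. With a third functional, set against B3LYP-D3(BJ)/def2-SVP, ωB97X-D/6-311+G(d,p)//B3LYP-D3(BJ)/def2-SVP raises the barrier, counted from the complex of the two partners, by 2.4 kcal/mol; both barriers are in electronic energy in the gas phase.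

What does a solvent continuum do? Going from the gas phase to a conductor-like polarizable continuum model of acetonitrile at B3LYP-D3(BJ)/def2-SVP, in electronic energy, moves the barrier, counted from the complex of the two partners, by 0.9 kcal/mol: the two values count as about the same, and going from the gas phase to the SMD (solvation model based on density) continuum model of acetonitrile at B3LYP-D3(BJ)/def2-SVP, in electronic energy, moves the barrier, counted from the complex of the two partners, by 0.6 kcal/mol: the two values count as about the same. The other solvent comes next: going from the gas phase to a conductor-like polarizable continuum model of toluene at B3LYP-D3(BJ)/def2-SVP, in electronic energy, moves the barrier, counted from the complex of the two partners, by 0.5 kcal/mol: the two values count as about the same, and going from the gas phase to the SMD (solvation model based on density) continuum model of toluene at B3LYP-D3(BJ)/def2-SVP, in electronic energy, moves the barrier, counted from the complex of the two partners, by 0.5 kcal/mol: the two values count as about the same.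

Where does the step lead? The path ends with a -19.9 kcal/mol reaction energy at B3LYP-D3(BJ)/def2-SVP in the gas phase, in electronic energy, between the minima at the two ends of the path. It also ends with a -29.7 kcal/mol reaction energy at ωB97M-V/def2-TZVP//B3LYP-D3(BJ)/def2-SVP in the gas phase, in electronic energy, between the minima at the two ends of the path.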